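The cyclopropyl member is drawn as `C[N+:7](C)([O-:3])[CH2:8]/[CH:4]=[CH:1]/C1CC1>>C[N:7](C)[O:3][C@@H:1](C1CC1)[CH:4]=[CH2:8]`, and the formyl member as `C[N+:7](C)([O-:3])[CH2:8]/[CH:4]=[CH:1]/C=O>>C[N:7](C)[O:3][C@H:1](C=O)[CH:4]=[CH2:8]`. Each of the two reactions drawn here, read from left to right, is a [2,3]-Meisenheimer rearrangement of an allylic amine oxide.

The two structures differ at one position: the group on C1 is a cyclopropyl group in the cyclopropyl member and a formyl group in the formyl member. Everything else in the two reactants is drawn alike. In each, N7 carries a formal positive charge and is bonded to two methyl groups, to O3, which carries a formal negative charge, and to the methylene carbon C8. C8 is joined to C4, and C4 is joined to C1 by a double bond. In both reactions, C1-O3 forms and C8-N7 breaks in the same step. C4-C8 rises to a double bond, and C1-C4 drops to a single bond. The varied group stands directly on C1, an atom that gains a bond, at the end of the three-carbon chain opposite C8. Its own bonds are drawn unchanged in each reaction. Each product is neutral: O3 links N7, still bearing its two methyl groups, to C1. C1 is now a stereocentre that carries a hydrogen, the varied group and a vinyl group made up of C4 and C8.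

A gap is called only where it is larger than 1.0 kcal/mol; all barriers here are electronic energies in the gas phase; each structure is the one optimised at B3LYP-D3(BJ)/def2-SVP, whatever the level of its energy; either member's barrier starts from the reactant at its lowest located minimum. At B3LYP-D3(BJ)/def2-SVP, the cyclopropyl member has a barrier of 9.9 kcal/mol and the formyl member one of 10.5 kcal/mol: 0.6 kcal/mol apart, and so too close to call. The cyclopropyl member's barrier stands at 20.1 kcal/mol and the formyl member's at 24.4 kcal/mol at ωB97M-V/def2-TZVP: the cyclopropyl member has the lower barrier, by 4.3 kcal/mol. Going from B3LYP-D3(BJ)/def2-SVP to ωB97M-V/def2-TZVP, the barrier of the cyclopropyl member moves by +10.2 kcal/mol, that of the formyl member by +13.9 kcal/mol; with its sign, as the formyl member's barrier less the cyclopropyl member's, the gap reads +0.6 kcal/mol and then +4.3 kcal/mol: a move of 3.7 kcal/mol. Among 128 counted pairs that 81 reactions of the class form, a single barrier moves by a median of 11.0 kcal/mol, the gap of a pair by a median of 1.1 kcal/mol, signs left aside; eight of ten gaps stay within 1.8 kcal/mol; where the gap is called at B3LYP-D3(BJ)/def2-SVP, in 64 pairs, the order holds at ωB97M-V/def2-TZVP in 54, turns in none and is too close to call in 10; this pair is among those counted. With a further pair of the class in view, take the gap at B3LYP-D3(BJ)/def2-SVP as the estimate of the gap at ωB97M-V/def2-TZVP, usually to within 1.8 kcal/mol; a barrier by itself moves by 11.0 kcal/mol in the median, at least twice as far as a gap (1.1 kcal/mol); how true either level is lies outside these numbers. For this pair the gap's move is 3.7 kcal/mol: beyond the 1.8 kcal/mol that covers eight cases of ten; at B3LYP-D3(BJ)/def2-SVP the two are too close to call; at ωB97M-V/def2-TZVP the cyclopropyl member has the lower barrier.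

How often such an estimate holds was counted on some computed cases of the class; for further cases it may hold less often.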